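The question is how high the barrier of the step below stands, how long its two forming bonds are at the transition state, and where along the path that transition state lies. The forecaster could see the structures, the bonds that change, the level, the medium and the question; it could see no number of the calculation. The step as drawn is `O=C(C(F)(F)F)[C:7](/[CH:2]=[CH:1]/COC[CH:4]=[CH2:3])=[CH2:6]>>O=C(C(F)(F)F)[C:7]1=[CH:2][C@@H:1]2COC[C@H:4]2[CH2:3][CH2:6]1`. As drawn, from left to right, this step is an intramolecular Diels-Alder reaction.

Read from the structures, the four carbons C6, C7, C2 and C1 make up the diene, and C4 and C3 are the terminal alkene of the other arm. A trifluoroacetyl group sits on C7. A chain of carbon, oxygen and carbon links C1 to C4. Two bonds form, C1-C4 and C6-C3. In the drawing, C2-C7 rises to a double bond, and C1-C2, C7-C6 and C4-C3 each drop to a single bond. The product holds a six-membered carbocycle fused to a five-membered ring that contains the oxygen. The saddle point in question has a trans ring fusion.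

The forecaster reasoned that the trifluoroacetyl group would lower the vacant orbital of the diene and help the reaction with a plain alkene. The forecaster thought that an alkene with no activating group should make the pairing only moderately matched. The forecaster expected the short tether to make the trans approach cost some extra energy. The forecaster judged that these effects would settle its figure for the barrier. The forecaster reasoned that the tether would draw C1 toward C4. The forecaster judged C4 to be the more substituted and, probably mistakenly, the more nucleophilic partner of the alkene; the nucleophilic end of such an alkene is usually the terminal carbon, C3. The forecaster expected C1-C4 at the tethered end to be the shorter of the two forming bonds, and it expected C6-C3 at the free end to stay the longer. The forecaster pictured the diene as only partly flattened toward the new ring. The forecaster concluded that the transition state would be central.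

Energies are given in electronic energy at ωB97M-V/def2-TZVP//B3LYP-D3(BJ)/def2-SVP in the gas phase, unless something else is named, and a barrier is counted from the reactant at its lowest located minimum. The balance of the whole step comes to a reaction energy of -41.6 kcal/mol in electronic energy between the separate, relaxed molecules of the two sides at ωB97M-V/def2-TZVP//B3LYP-D3(BJ)/def2-SVP in the gas phase. For the height of the barrier, on the geometries optimised at B3LYP-D3(BJ)/def2-SVP, the saddle point's and those of the minima on both sides, the barrier in electronic energy above the reactant at its lowest located minimum in the gas phase comes to 15.9 kcal/mol at B3LYP-D3(BJ)/def2-SVP, 19.9 kcal/mol at M06-2X/6-311+G(d,p), 20.9 kcal/mol at ωB97X-D/6-311+G(d,p), 19.6 kcal/mol at ωB97X-D/def2-SVP and 21.1 kcal/mol at ωB97M-V/def2-TZVP. The blind forecast of 25.0 kcal/mol for the barrier in electronic energy above the reactant at its lowest located minimum at ωB97M-V/def2-TZVP//B3LYP-D3(BJ)/def2-SVP in the gas phase came out 3.9 kcal/mol too high.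

The geometry of the saddle point comes next. At the tethered end the optimised structure has C1-C4 at 2.30 Å at the transition state, against C1-C4 at 1.53 Å at the product end of the path. The blind forecast of 2.15 Å for C1-C4 at the transition state came out 0.15 Å too short, which counts as a hit. At the free end the saddle point has C6-C3 at 2.25 Å, against C6-C3 at 1.54 Å at the product end of the path. The blind forecast of 2.35 Å for C6-C3 at the transition state came out 0.10 Å too long, which counts as a hit. Side by side, C1-C4 at the transition state, 2.30 Å, is longer than C6-C3, 2.25 Å. The forecaster's expectation that C1-C4 would be the shorter of the two does not hold. The path runs in one stage.

How far the bonds have come is the last question. The charges are IAO charges and the bond orders are of Wiberg's kind, in the IAO basis, at B3LYP-D3(BJ)/def2-SVP. Between the forming bonds, the bond order of C1-C4 at the transition state, 0.26, is smaller than that of C6-C3, 0.36. Along the diene stand C2-C7 with a bond order of 1.26 at the transition state, C1-C2 with a bond order of 1.57 and C7-C6 with a bond order of 1.46. The alkene keeps C4-C3 with a bond order of 1.56. C1-C4 stands at 27% of its change in bond order, and C6-C3 stands at 36% of its change in bond order. The two forming bonds have made 31% of their change in bond order on average. The blind forecast that the transition state would be central does not hold: this is an early transition state.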